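Start with what stays the same, because here that is nearly everything. Both starting molecules are built on one five-membered ring, and both lose the same small molecule from it. You can read this off the 4-chlorophenyl reaction as drawn: `O=[c:4]1[o:8][c:5](-c2ccc(Cl)cc2)[n:7][s:6]1>>O=[C:4]=[O:8].Clc1ccc([C:5]#[N+:7][S-:6])cc1`. What do you see? The ring holds C4, O8, C5, N7 and S6, and C4 also carries a carbonyl oxygen. Two bonds break, C5-O8 and S6-C4. C4-O8 rises to a double bond, and C4 leaves with both its oxygens as carbon dioxide. The fragment left behind is a chain of C5, N7 and S6, with a triple bond drawn at C5-N7, a formal positive charge on N7 and a formal negative charge on S6.

So what differs? Only the group on C5. In one member it is the 4-chlorophenyl group, with chlorine on the aryl ring. In the other it is the 4-pyridyl group, with a nitrogen in the aryl ring, as in `O=c1oc(-c2ccncc2)ns1`. The group therefore sits directly on an atom that loses a bond, while keeping all of its own bonds.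

That leaves three open questions. What does the swap do to the barrier? What happens at C5-O8, right beside the group, and at S6-C4, on the other side of the ring? And where does the step end?

What follows is electronic energy at ωB97M-V/def2-TZVP on geometries from B3LYP-D3(BJ)/def2-SVP in the gas phase wherever nothing else is named, with each barrier counted from the reactant at its lowest located minimum. Now the first question: from the 4-chlorophenyl member to the 4-pyridyl member the barrier in electronic energy above the reactant at its lowest located minimum at ωB97M-V/def2-TZVP//B3LYP-D3(BJ)/def2-SVP in the gas phase goes up by 1.1 kcal/mol, from 42.0 kcal/mol to 43.1 kcal/mol.

Next, look at each transition state in turn. Bond orders are Wiberg bond orders in the IAO basis and charges are IAO charges, at B3LYP-D3(BJ)/def2-SVP. Begin at C5, where the group sits, and take C5-O8. The optimised structures have 2.05 Å for C5-O8 and 2.20 Å for S6-C4 at the transition state of the 4-chlorophenyl member, and 2.02 Å for C5-O8 and 2.24 Å for S6-C4 at the transition state of the 4-pyridyl member. Set side by side, the two members are about the same in the C5-O8 distance, the charge on C5, the charge on S6, the charge on C4 and the charge on O8, all at the transition state.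

Now turn to S6-C4, the other bond that breaks. Here S6-C4 at the transition state of the 4-pyridyl member, 2.24 Å, is longer than that bond at the transition state of the 4-chlorophenyl member, 2.20 Å.

Which of the two bonds has come further within each member? At the transition state of the 4-chlorophenyl member, C5-O8 is further along than S6-C4. Likewise, at the transition state of the 4-pyridyl member, S6-C4 is less advanced than C5-O8. And where does the saddle point stand on the path? In the calculation, the transition state is late in both members.

What about the end of the step, with carbon dioxide and the chain fragment apart? The reaction energy in electronic energy between the separate, relaxed molecules of the two sides at ωB97M-V/def2-TZVP//B3LYP-D3(BJ)/def2-SVP in the gas phase for the 4-chlorophenyl member, 22.3 kcal/mol, and that for the 4-pyridyl member, 22.5 kcal/mol, are about the same.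

Now go back to the barrier once more, and compare it with the figures you started from: the barrier in electronic energy above the reactant at its lowest located minimum at B3LYP-D3(BJ)/def2-SVP in the gas phase for the 4-chlorophenyl member, 34.2 kcal/mol, and that for the 4-pyridyl member, 34.8 kcal/mol, are about the same.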